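Which bonds change in the step `C[C:6]#[N+:9][CH2-:3].O=[N+]([O-])/[CH:5]=[CH:1]/C1CC1>>C[C:6]1=[N:9][CH2:3][C@@H:1](C2CC2)[C@@H:5]1[N+](=O)[O-]`, and what barrier does the calculation give for it?

As drawn, from left to right, this step is a 1,3-dipolar cycloaddition of a nitrile ylide to an alkene.

C6-C5 and C3-C1 have to be made: two new carbon-carbon bonds form, and C5-C1 drops to a single bond. No bond breaks as drawn.

The ylide is `C[C:6]#[N+:9][CH2-:3]`. Its reacting atoms form the chain C3, N9, C6. C3 is a methylene carbon with two hydrogens and the formal negative charge. N9 bears the formal positive charge and is joined to C6 by a triple bond. C6 carries a methyl group, which takes no part in the bond changes.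

The alkene is `O=[N+]([O-])/[CH:5]=[CH:1]/C1CC1`. C5 carries a nitro group, bonded through its nitrogen, and one hydrogen. C1 carries a cyclopropyl group, bonded through one carbon of its three-membered ring, and one hydrogen. The nitro and cyclopropyl groups are drawn trans across the double bond.

The two ends of the ylide therefore meet the two carbons of the alkene: the methylene end bonds to the cyclopropyl-bearing carbon, and the methyl-bearing end bonds to the nitro-bearing carbon.

The product is `C[C:6]1=[N:9][CH2:3][C@@H:1](C2CC2)[C@@H:5]1[N+](=O)[O-]`. New in it is a five-membered ring of C6, N9, C3, C1 and C5. N9 is now a neutral ring nitrogen with a double bond to C6, and C3 is a neutral ring methylene. C1 and C5 are now stereocentres, each bearing its original substituent and one hydrogen.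

Both barriers are electronic energies in the gas phase, counted from the complex of the two partners, on geometries from B3LYP-D3(BJ)/def2-SVP. Counted from the separated molecules this step's barrier at B3LYP-D3(BJ)/def2-SVP is negative, -3.9 kcal/mol: the two first bind to a complex 8.1 kcal/mol below them, and the saddle point still lies below where they started; so the barriers here count from that complex. One caution: in a basis of this size each partner borrows the other's basis functions once the two are close, which lowers the complex and the transition state by a few kcal/mol against the separated molecules (basis-set superposition). At B3LYP-D3(BJ)/def2-SVP this step's barrier is 4.2 kcal/mol, at B3LYP-D3(BJ)/def2-TZVP 4.5 kcal/mol: a move by +0.3 kcal/mol. The 193 steps of its class computed alike show +0.3 kcal/mol in the median for that change, eight of ten between -0.3 kcal/mol and +0.7 kcal/mol: this step lies inside that span. Between B3LYP-D3(BJ)/def2-SVP and B3LYP-D3(BJ)/def2-TZVP the class's median move is small, +0.3 kcal/mol: on a next step of this class computed alike it is the allowance that counts: 0.6 kcal/mol around the barrier at B3LYP-D3(BJ)/def2-SVP with the median added, as in eight of ten or more of these steps. For this step too the sum came within the allowance: 4.5 kcal/mol, 0.0 kcal/mol from its barrier at B3LYP-D3(BJ)/def2-TZVP; taken as it is, the barrier at B3LYP-D3(BJ)/def2-SVP misses that at B3LYP-D3(BJ)/def2-TZVP by 0.3 kcal/mol; this step is itself among the 193 steps counted.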